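Which bonds change when this phenyl-bearing pyrone meets chloroethyne, and how high is the barrier of that step?

Start with the groups on the labelled atoms in `O=c1o[cH:8][cH:7][c:6](-c2ccccc2)[cH:5]1.Cl[C:3]#[CH:4]>>O=C1O[C@H:8]2[CH:7]=[C:6](c3ccccc3)[C@@H:5]1[C:3](Cl)=[CH:4]2`: a phenyl group sits on C6, a chlorine on C3, and a hydrogen on each of C4, C5, C7 and C8. As drawn, from left to right, this step is a Diels-Alder reaction of a 2-pyrone with an alkyne.

Now take each molecule in turn. The pyrone is a six-membered ring of five carbons and one oxygen, and one of those carbons is a carbonyl carbon. Going round the ring from the ring oxygen, you meet C8, C7, C6, C5 and then the carbonyl carbon. C8 is therefore bonded directly to the ring oxygen, and C5 directly to the carbonyl carbon. Written with alternating bonds, the labelled chain has double bonds at C5-C6 and C7-C8, with the single bond C6-C7 between them. The phenyl group stands on an inner carbon of this chain, one atom along from C5. The alkyne has two carbons joined by a triple bond: C3 bears the chlorine, and C4 bears a hydrogen.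

Which end meets which? The chlorine-bearing C3 bonds to C5, and C4 bonds to C8, so two bonds form: C5-C3 and C8-C4. In the old ring, C5-C6 drops to a single bond, C7-C8 drops to a single bond, and C6-C7 rises to a double bond. C3-C4 drops to a double bond.

New in the product is a six-membered ring of carbons, spanned between C5 and C8 by a two-atom bridge of the carbonyl carbon and the ring oxygen. C5 and C8 each now bear four single bonds, and C3 bears its chlorine on the double bond to C4.

Gas phase, electronic energies, barriers from the separated molecules; the geometries come from B3LYP-D3(BJ)/def2-SVP. The barrier of this step: 19.5 kcal/mol at B3LYP-D3(BJ)/def2-SVP; 22.4 kcal/mol at B3LYP-D3(BJ)/def2-TZVP; the move, +2.9 kcal/mol. The class's own record, 163 steps computed alike: a median move of +3.7 kcal/mol, eight of ten from +2.9 kcal/mol to +4.6 kcal/mol: this step lies at the lower edge of that span. In eight of ten or more of these steps the class's median, added to the barrier at B3LYP-D3(BJ)/def2-SVP, gave the barrier at B3LYP-D3(BJ)/def2-TZVP to within 0.9 kcal/mol: on a next step of the class computed alike allow for that much. This step's own sum, 23.2 kcal/mol, misses its barrier at B3LYP-D3(BJ)/def2-TZVP by 0.8 kcal/mol: within the allowance; with nothing added the two barriers lie 2.9 kcal/mol apart; this step is itself among the 163 steps counted.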